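Which bonds change in the step `O=[C:3]=[CH:4]/[CH:5]=[C:7](/c1ccc(Br)cc1)[CH:1]=[CH2:6]>>O=[C:3]1[CH2:6][CH:1]=[C:7](c2ccc(Br)cc2)[CH:5]=[CH:4]1`, and how does its barrier stand within its class?

At one reacting end, C3 is the central carbon of a ketene: it carries the oxygen and is doubly bonded to C4, which bears one hydrogen. At the other reacting end, C6 is a terminal methylene, doubly bonded to C1, which also bears one hydrogen. C7 stands next to C1 and carries a para-bromophenyl group.

The step drawn here, read from left to right, is a six-electron ring closure of a dienylketene to a cyclohexa-2,4-dienone.

The reactant is an open chain, and the product is a ring of six carbons, in which C3 is a ketone carbon bonded to C4 and C6, and C6 is a ring methylene between C3 and C1. The new bond is C3-C6, which forms between the two ends of the chain. C3-C4 drops to a single bond, C4-C5 rises to a double bond, C5-C7 drops to a single bond, C7-C1 rises to a double bond, and C1-C6 drops to a single bond.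

Every barrier here is an electronic energy at B3LYP-D3(BJ)/def2-SVP; as its zero a barrier has the minimum at the reactant end of the path; the geometries are those optimised in the gas phase, and a solvent model enters by single-point energies on them. This step has a barrier of 6.8 kcal/mol in the gas phase and one of 6.6 kcal/mol in a conductor-like polarizable continuum model of toluene: a change of -0.2 kcal/mol. Among the steps counted for the class, 67 in all, a median shift of -0.2 kcal/mol is found, and a span of -0.3 kcal/mol to -0.1 kcal/mol for eight of ten; this step, itself counted, lies within that span. For a further step that belongs to this class, to get the barrier in the conductor-like model of toluene, take 0.2 kcal/mol off the one in the gas phase, the margin being 0.1 kcal/mol (so far does the span reach from its median); the margin is on the shift alone, not on how true the continuum model is. For the step at hand, 6.8 kcal/mol less 0.2 kcal/mol gives 6.6 kcal/mol, the very value computed in the conductor-like model of toluene, to the tenth; had nothing been taken off, 0.2 kcal/mol would lie between the two.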